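An isoxazole ring and a benzene ring, joined by one single bond: I see that first in `[O:3]=C([c:5]1c(NCc2ccc(cc2)Cl)n[o:6][c:9]1-[c:2]1[cH:4]cc(c[c:7]1[Cl:1])Cl)OC`, case A. The bond is C9-C2. A methyl ester hangs on the isoxazole, and a chlorobenzyl amino group sits on its far carbon. The benzene ring carries two chlorines. Then I turn to `[O:18]([C:10](=O)[c:16]1[c:12]([n:19]oc1-c1c(C(F)(F)F)n(-c2cccc(Cl)c2)nc1)-[c:14]1[c:11]([Cl:15])ccc[c:17]1[Cl:13])C`, case B. Again an isoxazole, again a benzene ring with two chlorines, again a methyl ester, and the bond is C12-C14. Its far carbon carries a pyrazole ring instead, with a chlorophenyl group on nitrogen and a trifluoromethyl group on carbon. The step, each time, is the passage of two linked aromatic rings through one plane. That much is alike in both. Behind both geometries and energies stands the neural network potential OrbMol v2. Now I look at the atoms flanking each axis. The isoxazoles part ways at one ring atom, and the benzene rings part ways at one neighbour. Around C9-C2 of case A, C5 bears an acyl carbon, O6 is bare, C7 bears a chlorine and C4 bears a hydrogen. Of the four atoms beside the axis of case B, C16 bears an acyl carbon, N19 is bare, C17 bears a chlorine and C11 bears a chlorine. I take case A alone. Going through the plane brings C5 of case A past C4 and O6 past C7. Energies are gas-phase electronic energy, measured from the starting form. I read a climb of 6.1 kcal/mol to the saddle point for case A. A single starting conformer stands behind each barrier. End minus start of case A comes to 0.1 kcal/mol, and the two count as level. The twist about C9-C2 of case A goes from about 60° in the starting form to 2° at the top of the barrier and to about 65° in the final form. At the top of the barrier the dihedral angle C5-C9-C2-C7 of case A comes to 176°. I check the ester edge: O3 is the carbonyl oxygen, and H4 is the hydrogen on C4. Where C5 of case A passes C4, O3···H4 closes to 1.96 Å at the top of the barrier. On the edge where O6 of case A faces C7, the closest contact at the top of the barrier is O6···Cl1 at 2.76 Å. C9-C2 of case A goes from 1.47 Å in the starting form to 1.48 Å at the top of the barrier and to 1.47 Å in the final form. In the starting form the angle C5-C9-C2 of case A is 133°, at the top of the barrier 136°, in the final form 132°. I note the pedigree of these numbers. The potential aims to copy ωB97M-V in def2-TZVPD. Case B is next. In the flat form of case B C16 lines up with C11, and N19 with C17. I find a saddle point 20.4 kcal/mol above the start for case B. The end of case B lies at 0.7 kcal/mol against the start, which counts as level. The angle between the two ring planes of case B goes from about 80° in the starting form to 3° at the top of the barrier and to about 90° in the final form. At the top of the barrier the dihedral angle C16-C12-C14-C17 of case B comes to -177°. C10 is the acyl carbon, and Cl15 is the chlorine on C11. At the top of the barrier, where C16 of case B meets C11, C10···Cl15 is down to 2.76 Å. On the edge where N19 of case B faces C17, the closest contact at the top of the barrier is N19···Cl13 at 2.74 Å. C12-C14 of case B moves from 1.48 Å through 1.50 Å at the top of the barrier to 1.48 Å. The ester hangs from C16 by a bond of its own. A turn about C10-C16 of case B comes with the motion. Which barrier stands taller? Case B has the higher barrier, 14.3 kcal/mol above that of case A. I go back to the far carbons of the drawings. These molecules differ in more than the groups next to the axis. I write one last line about the path. A single way over the top was computed per molecule, and more may exist.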